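`CC[C:1]1=[CH:5][CH:3]=[CH:8][C@@H:6]1[Si:9](C)(C)C`

Si9-C6 has to break in `CC[C:1]1=[CH:5][CH:3]=[CH:8][C@@H:6]1[Si:9](C)(C)C`, and a new bond from Si9 has to form to a ring carbon next door. The drawn molecule has a five-membered ring with two double bonds, an ethyl group and a trimethylsilyl group. Si9 is the silicon of that group, and C6 is the ring carbon that holds it. C6 has two ring neighbours: C1, with the ethyl group, and C8, with a hydrogen. That gives a fork with two ways for the silicon to move.

Path 2 takes it to C1: `CC[C:1]1=[CH:5][CH:3]=[CH:8][C@@H:6]1[Si:9](C)(C)C>>CC[C@@:1]1([Si:9](C)(C)C)[CH:5]=[CH:3][CH:8]=[CH:6]1`. Si9-C1 forms and Si9-C6 breaks in the same step. Around the ring, C6-C8 rises to a double bond, C5-C3 rises to a double bond, C1-C5 drops to a single bond and C3-C8 drops to a single bond. In the product, `CC[C:1]1([Si:9](C)(C)C)[CH:5]=[CH:3][CH:8]=[CH:6]1`, C1 carries both the ethyl group and the silicon.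

Path 1 takes it to C8: `CC[C:1]1=[CH:5][CH:3]=[CH:8][C@H:6]1[Si:9](C)(C)C>>CC[C:1]1=[CH:6][C@H:8]([Si:9](C)(C)C)[CH:3]=[CH:5]1`. The reactant is drawn here as the mirror image of the one above, but either enantiomer can take either path. Si9-C8 forms and Si9-C6 breaks in the same step. This time C6-C1 rises to a double bond, C3-C5 rises to a double bond, C8-C3 drops to a single bond and C5-C1 drops to a single bond. In the product, `CC[C:1]1=[CH:6][C@H:8]([Si:9](C)(C)C)[CH:3]=[CH:5]1`, C8 carries a hydrogen and the silicon, and C1 keeps the ethyl group.

A chemist looking at this fork wants a few things settled. How high is each barrier? Does the carbon with the ethyl group take the silicon as readily as the carbon with the hydrogen? What do the two transition states look like? Where do the two products sit in energy?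

Barriers come first. Barriers are counted from the reactant at its lowest located minimum; unless something else is named they are given in electronic energy, in the gas phase, at ωB97M-V/def2-TZVP//B3LYP-D3(BJ)/def2-SVP. For the two silicon moves, the barrier in electronic energy above the reactant at its lowest located minimum at ωB97M-V/def2-TZVP//B3LYP-D3(BJ)/def2-SVP in the gas phase on path 2, 15.0 kcal/mol, and that on path 1, 14.4 kcal/mol, are about the same. Put as a gap, the barrier in electronic energy above the reactant at its lowest located minimum at ωB97M-V/def2-TZVP//B3LYP-D3(BJ)/def2-SVP in the gas phase of path 1 and that of path 2 lie 0.6 kcal/mol apart, which counts as about the same. On the question of which carbon takes the silicon, path 1 and path 2 lie too close to name a winner.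

Now the transition states, one at a time. The bond orders are of Wiberg's kind, in the IAO basis and the charges are IAO charges, at B3LYP-D3(BJ)/def2-SVP. Take the two bonds to silicon on path 2 to begin with: at the transition state of path 2, Si9-C6 and Si9-C1 are about equally far along. The receiving carbon there carries -0.08 e on C1 at the transition state of path 2. On path 1, the same question has this answer: Si9-C6 and Si9-C8 are about equally far along at the transition state of path 1. The receiving carbon there carries -0.25 e on C8 at the transition state of path 1. Where does each saddle point sit along its path? In the calculation, the transition state is central in both paths. Side by side, the two paths are about the same in the mean share of their change in bond order that the two forming and breaking bonds have made, the charge on Si9, the charge on C6 and the synchronicity, all at the transition state.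

That leaves the products. Each keeps the five-membered ring and two ring double bonds, and they differ in where the silicon and the ethyl group stand. The reaction energy in electronic energy between the separate, relaxed molecules of the two sides at ωB97M-V/def2-TZVP//B3LYP-D3(BJ)/def2-SVP in the gas phase on path 2, 2.9 kcal/mol, is higher than that on path 1, -0.1 kcal/mol. A final look at the barriers, this time from the method behind the geometries: the barrier in electronic energy above the reactant at its lowest located minimum at B3LYP-D3(BJ)/def2-SVP in the gas phase on path 2, 16.5 kcal/mol, and that on path 1, 15.7 kcal/mol, are about the same.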